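Exam question: follow the step `[CH3:7][OH:5].C1COC([C:9](C2CC2)=[O:8])O1>>[CH2:7]=[O:5].C1COC([C@H:9](C2CC2)[OH:8])O1` along its path and state which bonds change, where the transition state lies and how high it stands.

Two bonds have to be made, H7-C9 and H5-O8, and two have to be broken, H7-C7 and O5-H5. H7 moves from C7 to C9, and H5 moves from O5 to O8. As drawn, C7-O5 rises to a double bond and C9-O8 drops to a single bond. In the alcohol `[CH3:7][OH:5]`, C7 carries H7 and O5 carries H5. In the carbonyl partner `[O:8]=[C:9](C1CC1)C1OCCO1`, C9 is double-bonded to O8. That partner carries a three-membered carbon ring on one side of its carbonyl group and a five-membered ring with two oxygen atoms on the other. The products as drawn are `[CH2:7]=[O:5]`, in which C7 and O5 are joined by a double bond, and `[OH:8][C@@H:9](C1CC1)C1OCCO1`, in which C9 bears the former H7 and O8 bears the former H5. Both hydrogens leave the alcohol and both arrive on the carbonyl group, one on its carbon and one on its oxygen.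

As drawn, from left to right, this step is an uncatalysed transfer of two hydrogens from an alcohol to a carbonyl group.

The rest of the answer needs energies and bond orders. Energies are given in electronic energy at B3LYP-D3(BJ)/def2-SVP in the gas phase, unless something else is named, and a barrier is counted from the complex of the two partners. By bond order is meant the Wiberg bond order in the IAO basis.

Where along the path does the transition state lie? The transition state comes at 49% of the stretch of the path in which the bonds change. Look at H7 and H5, the two atoms in transit: at 49% of the stretch of the path in which the bonds change the electronic energy at B3LYP-D3(BJ)/def2-SVP in the gas phase is 31.3 kcal/mol above the complex of the two partners, with H7-C9 at 1.34 Å (bond order 0.46), H5-O8 at 1.17 Å (0.46), H7-C7 at 1.35 Å (0.46), O5-H5 at 1.21 Å (0.41). How far have the four bonds come at this saddle point? The four forming and breaking bonds have made 53% of their change in bond order at the transition state, on average: by that measure (under 40% early, over 60% late) it is central; where it lies on the way, in per cent of the stretch, is another measure.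

How high is the climb to it? The calculation gives a barrier in electronic energy above the complex of the two partners at B3LYP-D3(BJ)/def2-SVP in the gas phase that comes to 31.3 kcal/mol. Right beside it stands a barrier in electronic energy above the complex of the two partners at ωB97M-V/def2-TZVP//B3LYP-D3(BJ)/def2-SVP in the gas phase that comes to 36.1 kcal/mol.

Do the bonds change together or one after the other? Along the path H5-O8 and H7-C9 change together. For the pair of bonds on H5, at the transition state, H5-O8 and O5-H5 are about equally far along. For the pair of bonds on H7, H7-C7 and H7-C9 are about equally far along at the transition state. The path has a single stage.

The bonds to look at next are H7-C7 and O5-H5: at 75% of the stretch of the path in which the bonds change the electronic energy at B3LYP-D3(BJ)/def2-SVP in the gas phase is 21.6 kcal/mol above the complex of the two partners, with H7-C9 at 1.12 Å (bond order 0.80), H5-O8 at 0.99 Å (0.73), H7-C7 at 1.67 Å (0.12), O5-H5 at 1.55 Å (0.14).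

The point at 75% of that stretch is not the path's end: its energy stands 14.9 kcal/mol above the minimum at the product end of the path. The step has a reaction energy of 6.7 kcal/mol in electronic energy between the minima at the two ends of the path at B3LYP-D3(BJ)/def2-SVP in the gas phase.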